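`[Cu:4]<-1([B:5]2OCCO2)(<-[C:1]2N(C(C)=C(C)N2C)C)<-[CH:2](=[CH2:3]1)COC(Nc1ccc2nc(sc2c1)NC(C1CCCCC1)=O)=O`

A: Next to the copper sit three groups: a carbene held through C1, a boryl group held through B5, and the alkene C2-C3 held side-on. Here is the step: `[Cu:4]<-1([B:5]2OCCO2)(<-[C:1]2N(C(C)=C(C)N2C)C)<-[CH:2](=[CH2:3]1)COC(Nc1ccc2nc(sc2c1)NC(C1CCCCC1)=O)=O>>[Cu:4]([C@@H:2]([CH2:3][B:5]1OCCO1)COC(=O)Nc1cc2c(nc(NC(C3CCCCC3)=O)s2)cc1)<-[C:1]1N(C(=C(N1C)C)C)C`

B: How do I read the links to Cu4 in that drawing?

A: An arrow marks a ligand atom that lends electrons to the metal, and arrows from neighbouring carbons stand together for one side-on hold.

B: And the two groups that are named by atom?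

A: In the starting complex Cu4 carries a tetramethyl imidazolylidene carbene and a boryl group. C1 lies between two ring nitrogens, and B5 sits in a ring with two oxygens tied by an ethylene bridge. The alkene belongs to an allyl carbamate, whose nitrogen carries a benzothiazole ring, and that ring ends in a cyclohexanecarboxamide.

B: Which atoms move?

A: As drawn, C3-B5 forms, and Cu4-B5 and Cu4-C3 break. In the end drawing Cu4 holds C1 and C2, and C2 is a stereocentre bearing copper, the boryl-substituted methylene and the carbamate arm.

B: What do we call that?

A: In kind, the step is an insertion of an alkene into a copper-boron bond that leaves copper on the inner carbon.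

B: Does the drawing settle which alkene carbon takes the boron? Is the opposite orientation covered as well?

A: The direction of addition was fixed by the drawing and not found by the calculation, and the direction that puts Cu4 on C3 is not covered here.

B: Where do the structures and energies of this step come from?

A: Both geometries and energies rest on OrbMol v2 (a neural network potential); OrbMol v2 imitates ωB97M-V/def2-TZVPD, and a small network trained at this level on like steps corrected both geometries and energies.

B: The amide and the benzothiazole also sit on this molecule. Did anyone test them against the boryl copper?

A: No other reactive group of the molecule was tested.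

B: And how the complex arose from its parts, is that part of the walk?

A: This is a single step of the cycle, from a complex treated as formed.

B: Which spin state applies?

A: The complex was treated as a singlet at all three points.

B: Then the shape. What happens to the bonds on copper?

A: At the outset Cu4-B5 is 2.03 Å, at the top 2.02 Å. Cu4-C3 is 2.03 Å at the outset, 1.97 Å at the top and 2.88 Å at the finish.

B: And the new bond from carbon to boron?

A: At the finish C3-B5 stands at 1.56 Å. No length is given for C3-B5 in the transition state, where the method is less sure.

B: What does the alkene bond do along the way?

A: C2-C3 comes to 1.48 Å at the top, against 1.39 Å at the outset and 1.56 Å at the finish.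

B: And the two carbons that stay on the metal?

A: Cu4-C2 moves from 2.08 Å at the outset to 2.02 Å at the top and to 1.96 Å at the finish. At the top Cu4-C1 measures 1.91 Å; it is 1.96 Å at the outset and 1.93 Å at the finish.

B: Now the energies, please.

A: The measure is gas-phase electronic energy, from the first minimum. The path crosses a saddle point 11.8 kcal/mol above the start. One initial conformer lies behind the barrier. The second minimum sits 21.8 kcal/mol below the first.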